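Bonds to make, read off `F[C:6]([CH:4]=[CH2:8])=[CH2:1].C/[N:7]=[CH:5]/C1CC1>>C[N:7]1[CH2:1][C:6](F)=[CH:4][CH2:8][C@H:5]1C1CC1`, the cyclopropyl member: C8-C5 forms and C1-N7 forms. No bond breaks as drawn. The double bonds shift: C8-C4 drops to a single bond, C6-C1 drops to a single bond and C5-N7 drops to a single bond, while C4-C6 rises to a double bond. The atoms C1, C6, C4, C8, C5 and N7 close into one ring of six atoms, and all four members make a ring of that size at the transition state.

The diene is `[CH2:8]=[CH:4][C:6](=[CH2:1])F` in every member. C1 and C8 are its two ends, and the fluorine stands on C6, which is bonded to C1 and to C4. The partner has C5 double-bonded to N7, a methyl group on N7, and on C5 a hydrogen and the group that varies. The two new bonds reach different atoms of the partner: C8-C5 ends at the atom carrying the group, C1-N7 at the atom carrying the methyl. Note to self: the diene and that methyl are drawn alike all through the series.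

The partners are `C/[N:7]=[CH:5]/C1CC1` for the cyclopropyl member, `CC/[CH:5]=[N:7]/C` for the ethyl member, `C/[N:7]=[CH:5]/c1ccncc1` for the 4-pyridyl member and `C/[N:7]=[CH:5]/C1OCCO1` for the 1,3-dioxolan-2-yl member. In each, the atom bonded to C5 is a carbon, and that carbon is two bonds from N7. The group therefore sits right on a reacting atom.

As drawn, the four split into two pairs. Cyclopropyl and ethyl hold carbon and hydrogen alone: cyclopropyl is a ring of three carbons, ethyl an open chain of two. The 4-pyridyl and 1,3-dioxolan-2-yl groups hold other elements too. In 4-pyridyl, a six-membered ring has one nitrogen, three bonds from the carbon bonded to C5. In 1,3-dioxolan-2-yl, a five-membered ring has two oxygens, both on the carbon bonded to C5.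

Which quantity changes from member to member along with the barrier? That is the question for these notes, taken one quantity at a time.

Energies need their convention: the level is ωB97M-V/def2-TZVP//B3LYP-D3(BJ)/def2-SVP in the gas phase, the energies are given in electronic energy and a barrier is counted from the separated molecules, unless something else is named. Each member's transition state is the endo one; the exo paths are not compared here. How high is the climb for each member? As computed, in rising order of the barrier in electronic energy above the separated molecules at ωB97M-V/def2-TZVP//B3LYP-D3(BJ)/def2-SVP in the gas phase: the 1,3-dioxolan-2-yl member, 27.8 kcal/mol, and the 4-pyridyl member, 28.3 kcal/mol, about the same; the ethyl member, 30.4 kcal/mol, and the cyclopropyl member, 31.2 kcal/mol, about the same. Across the four, that gives a range of 3.4 kcal/mol between the lowest and the highest value of the barrier in electronic energy above the separated molecules at ωB97M-V/def2-TZVP//B3LYP-D3(BJ)/def2-SVP in the gas phase in the series.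

First candidate, the reaction energy. Each member ends at its own ring, for instance `CC[C@@H:5]1[CH2:8][CH:4]=[C:6](F)[CH2:1][N:7]1C` for ethyl and `C[N:7]1[CH2:1][C:6](F)=[CH:4][CH2:8][C@@H:5]1C1OCCO1` for the 1,3-dioxolan-2-yl member, and these rings differ in the group on C5 alone. How do the four compare? In the calculation, in rising order of the reaction energy in electronic energy between the separate, relaxed molecules of the two sides at ωB97M-V/def2-TZVP//B3LYP-D3(BJ)/def2-SVP in the gas phase: the 1,3-dioxolan-2-yl member, -34.8 kcal/mol; the cyclopropyl member, -32.1 kcal/mol, and the 4-pyridyl member, -32.0 kcal/mol, and the ethyl member, -31.7 kcal/mol, about the same.

Second candidate, the state of the two new bonds at the transition state. Definitions for this part and the rest of the notes: bond orders are Wiberg bond orders in the IAO basis and charges are IAO charges, at B3LYP-D3(BJ)/def2-SVP. Which of the two new bonds has come further in each member, and how evenly do they change?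

Starting with the pair of carbon-and-hydrogen groups, C8-C5 stands at 40% of its change in bond order at the transition state of the cyclopropyl member, and C1-N7 stands at 45% of its change in bond order. The transition state of the cyclopropyl member is central. Then C8-C5 stands at 41% of its change in bond order at the transition state of the ethyl member, and C1-N7 stands at 42% of its change in bond order. At the transition state of the ethyl member, C1-N7 and C8-C5 are about equally far along, and the transition state of the ethyl member is central.

The other pair opens with the ring that holds one nitrogen: C8-C5 stands at 35% of its change in bond order at the transition state of the 4-pyridyl member, and C1-N7 stands at 49% of its change in bond order. The transition state of the 4-pyridyl member is central. Then the ring with two oxygens: C8-C5 stands at 42% of its change in bond order at the transition state of the 1,3-dioxolan-2-yl member, and C1-N7 stands at 37% of its change in bond order. The transition state of the 1,3-dioxolan-2-yl member is early.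

Third candidate, a distance: the gap between the diene end and the atom carrying the group. From the optimised structures, in rising order of the length of C8-C5 at the transition state: the 1,3-dioxolan-2-yl member, 2.12 Å; the ethyl member, 2.17 Å, and the cyclopropyl member, 2.20 Å, about the same; the 4-pyridyl member, 2.26 Å. Does that distance go along with the barrier?

Among the four members, in two of the four pairs that differ in both, the lower barrier in electronic energy above the separated molecules at ωB97M-V/def2-TZVP//B3LYP-D3(BJ)/def2-SVP in the gas phase goes with the shorter C8-C5 distance at the transition state, in the other two with the longer: the two do not go one way together.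

Charges at the reacting atoms of the partner come next, member against member. Across the optimised transition states, in rising order of the charge on N7 at the transition state: the 1,3-dioxolan-2-yl member, -0.29 e; the ethyl member, -0.26 e, and the cyclopropyl member, -0.25 e, and the 4-pyridyl member, -0.24 e, about the same. On the atom that carries the group, in rising order of the charge on C5 at the transition state: the 1,3-dioxolan-2-yl member, -0.02 e, and the 4-pyridyl member, -0.01 e, about the same; the cyclopropyl member, 0.02 e, and the ethyl member, 0.02 e, about the same. Does the charge on C5 go along with the barrier?

Among the four members, in every pair that differs in both, the lower barrier in electronic energy above the separated molecules at ωB97M-V/def2-TZVP//B3LYP-D3(BJ)/def2-SVP in the gas phase goes with the more negative charge on C5 at the transition state.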